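Let me work this one through slowly. What could the forecaster see? The structures, the list of bonds that change, the level and the medium. What could it not see? Any number of the calculation.

I start where it started, with the reactant `[H]/N=[C:8](\[O:1]C)[CH:7](C)[C:3]#N`. C8 is the imidate carbon. It carries the imine nitrogen, the methoxy oxygen O1 and the carbon C7. C7 carries a methyl group, a hydrogen and the cyano carbon C3. The products are `C[CH:7]=[C:8]=N` and `C[O:1][C:3]#N`. I read the changes off one at a time. O1-C3 forms. C7-C3 breaks. C8-O1 breaks. The methoxy oxygen leaves C8 and ends up on the cyano carbon. The cyano group leaves C7. One molecule becomes two. The reacting atoms are O1, C3, C7 and C8, and at the transition state they form a ring of four atoms.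

Now the forecaster's line of thought. The forecaster pictured the oxygen swinging across to C3 in the same motion that cuts the cyano group from C7. The forecaster reasoned that no hydrogen moves, so no easy route should be open. It thought that the carbons of the small ring would be poorly placed for a sideways exchange of bonds. The forecaster judged that the substituents would give some help only: the nitrogen lone pair should ease the departure of O1, and C3 should be able to accept the incoming oxygen. The forecaster argued that two single bonds would have to be broken at once, so a high barrier was expected. For the geometry, it expected the breaking bond from C7 to C3 to be well stretched at the saddle point. It expected the new bond from O1 to C3 to be still long there. The forecaster concluded that the transition state should be central, since it thought the new bond would remain long and the ketenimine would be still bent.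

That is the forecast. Now I go to the computed geometry, bond by bond.

I take the new bond. The optimised saddle point has O1-C3 at 1.54 Å at the transition state. For scale, the finished bond is O1-C3 at 1.29 Å at the product end of the path. The blind forecast of 1.95 Å for O1-C3 at the transition state was 0.41 Å too long.

Next, the carbon-carbon bond that has to go. The path begins with C7-C3 at 1.47 Å at the reactant end of the path. At the top I find C7-C3 at 1.58 Å at the transition state. On that distance, the forecast of 2.10 Å for C7-C3 was 0.52 Å too long.

The third bond is the one from C8 to its oxygen. It starts as C8-O1 at 1.35 Å at the reactant end of the path, and the saddle point shows C8-O1 at 2.02 Å at the transition state.

Lengths are one measure. I also want to know how far each bond has come. A convention before that: bond orders are Wiberg bond orders in the IAO basis and charges are IAO charges, at B3LYP-D3(BJ)/def2-SVP. C8-O1 stands at 72% of its change in bond order at the transition state. O1-C3 stands at 57% of its change in bond order. C7-C3 stands at 21% of its change in bond order. I set the two breaking bonds side by side: the bond order of C7-C3 at the transition state, 0.81, is larger than that of C8-O1, 0.30. As for the sequence, along the path C7-C3 lags behind C8-O1, and along the path O1-C3 changes before C7-C3. Along the path the bonds change in one stage. The remaining bond of the ring is C7-C8 with a bond order of 1.11 at the transition state.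

Where does that put the saddle point along the path? On average the three forming and breaking bonds stand at 50% of their change in bond order. About its position, then: the blind forecast that the transition state would be central holds: this is a central transition state.

Only the energy is left. Its convention comes before any value: the level is ωB97M-V/def2-TZVP//B3LYP-D3(BJ)/def2-SVP in the gas phase and the energies are given in electronic energy, unless something else is named; a barrier is counted from the minimum at the reactant end of the path. From end to end, the calculation gives a reaction energy of 46.8 kcal/mol in electronic energy between the minima at the two ends of the path at ωB97M-V/def2-TZVP//B3LYP-D3(BJ)/def2-SVP in the gas phase. The climb to the four-atom ring comes out as a barrier of 85.7 kcal/mol in electronic energy above the minimum at the reactant end of the path at ωB97M-V/def2-TZVP//B3LYP-D3(BJ)/def2-SVP in the gas phase. Set against this height, the blind forecast of 47.0 kcal/mol for the barrier in electronic energy above the minimum at the reactant end of the path at ωB97M-V/def2-TZVP//B3LYP-D3(BJ)/def2-SVP in the gas phase was 38.7 kcal/mol too low.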